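`[RhH2+:4]<-1<-2(<-[P:3](C(C)C)(CC[P:5]2(C(C)C)C(C)C)C(C)C)(<-[CH:1](=[CH2:6]1)CC1=C[C@@]2(C[C@H](C([C@H](C1=O)C2=O)(C)C)O)O)<-[OH]C`

Our organic partner is a bridged bicyclic diketone whose side chain ends in a terminal alkene, and that alkene, C1-C6, sits side-on on Rh4. Here is the step on our board: `[RhH2+:4]<-1<-2(<-[P:3](C(C)C)(CC[P:5]2(C(C)C)C(C)C)C(C)C)(<-[CH:1](=[CH2:6]1)CC1=C[C@@]2(C[C@H](C([C@H](C1=O)C2=O)(C)C)O)O)<-[OH]C>>[RhH+:4]<-1([C@@H:1](CC2C(=O)[C@@H]3C(=O)[C@@](C[C@@H](O)C3(C)C)(C=2)O)[CH3:6])(<-[OH]C)<-[P:3](C(C)C)(C(C)C)CC[P:5]1(C(C)C)C(C)C` What happens here is an insertion of an alkene into one rhodium-hydrogen bond of a cationic dihydride. Next to the alkene we count H4 and a second hydride on Rh4. The ligands of Rh4 at the start include bis(diisopropylphosphino)ethane and methanol. Behind the structures and energies stands a neural network potential, OrbMol v2. At the start the alkene is already lined up with the bond from Rh4 to H4. The system is a singly charged cation, treated without a counterion. One arrangement of the ligands was computed.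

A blind forecast came first; it saw the drawing, the type of step and a note on the start, and no number. The forecaster took the metal for an electron-poor cationic centre with tightly held hydrides, and judged that the lined-up alkene needed little reorganisation. The bulky chelating diphosphine crowded the metal, the forecaster reasoned, while methanol, a weak donor, stayed on and could stretch its bond to relieve strain. Hydrogen was taken to migrate easily, its spherical orbital bonding in several directions at once, and this pointed to a compact saddle of Rh4, H4, C6 and C1. Sending H4 to the terminal C6 left the metal on the substituted C1, a secondary alkyl pressed against the isopropyl groups and the bicyclic side chain, and that was thought to raise the barrier slightly. Cationic character on C1, stabilised by its alkyl substituent, seemed to repay part of that penalty. The forecaster settled on a low barrier and a fairly early saddle, with H4 still clearly attached to the metal.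

Now we turn to the calculation. OrbMol v2 aims to copy ωB97M-V/def2-TZVPD, and a small network taught at this level on like steps corrected its electronic energies. Zero-point energy is not part of the electronic energies, and a hydrogen moves in this step. Energies are gas-phase electronic energy, counted from the first minimum. We find a saddle point 4.2 kcal/mol above the start. The barrier belongs to one starting conformer. The guess of 7.0 kcal/mol for the barrier lay 2.8 kcal/mol too high. The end minus the start comes to 0.2 kcal/mol, and the two count as level.

Now we follow the atoms along the path. C6-H4 forms while Rh4-H4 and Rh4-C6 turn into an agostic contact. Rh4-H4 is 1.57 Å in the starting form, 1.62 Å at the top of the barrier and 1.80 Å in the final form. The guess of 1.65 Å for Rh4-H4 in the transition state lay 0.03 Å too long. At the top of the barrier Rh4-C6 comes to 2.23 Å; it is 2.27 Å in the starting form and 2.28 Å in the final form. At the top of the barrier C1-C6 stands at 1.42 Å; it is 1.37 Å in the starting form and 1.49 Å in the final form. At the top of the barrier Rh4-C1 is 2.16 Å, in the final form 2.08 Å. At the top of the barrier the angle C1-Rh4-H4 comes to about 80°; it is about 100° in the starting form and 71° in the final form. In the final form C6-H4 is 1.20 Å. At the end H4 and C6 are held by Rh4 in an agostic contact that is not drawn. No length is given for C6-H4 at the transition state, where the method is less certain. We finish with the chelate on the board. Rh4-P5 stands at 2.35 Å at the top of the barrier, against 2.41 Å in the starting form and 2.26 Å in the final form. Rh4-P3 runs from 2.27 Å through 2.32 Å at the top of the barrier to 2.37 Å. Just this step of the cycle was calculated.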